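`C[Si](C)(C)C[C-:5]([CH:6]=[CH2:3])[N+:2]#[C:8]C>>C[Si](C)(C)C[C:5]1=[CH:6][CH2:3][C:8](C)=[N:2]1`

`CO[C-:5]([CH:6]=[CH2:3])[N+:2]#[C:8]C>>CO[C:5]1=[CH:6][CH2:3][C:8](C)=[N:2]1`

Read from left to right, both reactions drawn here are of one class: each is a 1,5-electrocyclisation of a C-vinyl nitrile ylide.

The (trimethylsilyl)methyl member and the methoxy member share one reacting framework. Each reactant is an open chain in which the formally negative C5 is bonded to the formally positive N2 and to C6 of a vinyl unit that ends in the methylene carbon C3. N2 is triply bonded to C8, which carries a methyl group. One new bond is drawn in each reaction: C8-C3 forms, joining the methylene end of the vinyl unit to the nitrile carbon. No bond breaks as drawn. C6-C3 drops to a single bond, and C5-C6 rises to a double bond. The triple bond between N2 and C8 is drawn as a double bond in the products. Each product is a neutral five-membered ring containing one nitrogen. Its ring atoms run in sequence C5, C6, C3, C8, N2, and the methyl group stays on C8. The one group that is changed stands on C5. C5 is neither end of the new bond; its neighbours C6 and N2 are bonded to C3 and C8, the two atoms that join. In the (trimethylsilyl)methyl member, C5 carries a methylene carbon joined to a silicon with three methyl groups. In the methoxy member, C5 carries an oxygen joined to a methyl group.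

Two barriers that lie 1.0 kcal/mol or less apart count as too close to call; both media are asked on one set of geometries, optimised in the gas phase; the zero of both barriers is the reactant at its lowest located minimum; electronic energy and the level B3LYP-D3(BJ)/def2-SVP hold for every barrier here.

In the gas phase one finds a barrier of 12.9 kcal/mol for the (trimethylsilyl)methyl member and of 10.1 kcal/mol for the methoxy member: the two lie 2.8 kcal/mol apart, and the methoxy member has the lower barrier.

For the (trimethylsilyl)methyl member the barrier in a conductor-like polarizable continuum model of acetonitrile is 12.2 kcal/mol, for the methoxy member it is 9.9 kcal/mol; between the two lies a gap of 2.3 kcal/mol, the methoxy member being the lower.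

With the change of medium the (trimethylsilyl)methyl member's barrier moves by -0.7 kcal/mol and the methoxy member's by -0.2 kcal/mol; the methoxy member's barrier less the (trimethylsilyl)methyl member's makes a gap of -2.8 kcal/mol before the change and of -2.3 kcal/mol after, a move of 0.5 kcal/mol.

Taking the counted pairs of the class together, 112 pairs of 98 reactions, the median size of a barrier's move is 0.3 kcal/mol, that of a gap's move 0.3 kcal/mol; 0.5 kcal/mol or less holds for eight of ten gaps; of the 57 pairs whose gap is called in the gas phase, the order is kept in the conductor-like model of acetonitrile by 48, turned round by none and too close to call for 9; this pair is one of those counted.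

Where a further pair of the class comes in, the estimate of the gap in the conductor-like model of acetonitrile is the gap in the gas phase, to within 0.5 kcal/mol in eight cases of ten; against a gap's 0.3 kcal/mol, a barrier's own median move is 0.3 kcal/mol: no more; how true the continuum model is lies outside these numbers.

With 0.5 kcal/mol, the move of this pair's gap lies within the 0.5 kcal/mol that eight of ten keep; the methoxy member has the lower barrier in the gas phase and in the conductor-like model of acetonitrile alike: the order holds.

How often such an estimate holds was counted on some computed cases of the class; for further cases it may hold less often.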